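In `COC(=O)C[C:1]#[N+:3][S-:8].c1csc([CH:5]=[CH2:9])n1>>COC(=O)C[C:1]1=[N:3][S:8][C@H:5](c2nccs2)[CH2:9]1` two bonds have to be made, C1-C9 and S8-C5, and no bond breaks outright. The step drawn here, read from left to right, is a 1,3-dipolar cycloaddition of a nitrile sulfide to an alkene. Beside the two new bonds, C1-N3 drops to a double bond and C9-C5 drops to a single bond.

The nitrile sulfide `COC(=O)C[C:1]#[N+:3][S-:8]` is an open chain. Its reacting end runs C1, N3, S8, with a triple bond between C1 and N3, a single bond from N3 to S8, a formal positive charge on N3 and a formal negative charge on S8. Beyond that end, C1 carries a methylene group, and that methylene group carries a methyl ester, so the ester carbonyl carbon stands one carbon away from C1.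

The alkene `[CH2:9]=[CH:5]c1nccs1` is a vinyl group on a thiazole ring. C5 is the inner vinyl carbon: it bears one hydrogen and is joined to the ring carbon that lies between the ring sulfur and the ring nitrogen. C9 is the outer vinyl carbon and bears two hydrogens. The ring sulfur is a different atom from S8, which comes from the nitrile sulfide.

The pairing as drawn joins the carbon end of the nitrile sulfide to the unsubstituted alkene carbon, C9, and its sulfur end to the thiazole-bearing carbon, C5.

The product `COC(=O)C[C:1]1=[N:3][S:8][C@H:5](c2nccs2)[CH2:9]1` holds a new five-membered ring of C1, N3, S8, C5 and C9. N3 and S8 carry no formal charge in it, C9 is a ring methylene, and C5 is a stereocentre bearing hydrogen and the thiazole ring, drawn as one enantiomer.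

Gas phase, electronic energies, barriers from the complex of the two partners; the geometries come from B3LYP-D3(BJ)/def2-SVP. Counted from the separated molecules this step's barrier at M06-2X/def2-TZVP is 7.5 kcal/mol: the two first bind to a complex 4.1 kcal/mol below them, and it is from that complex that the climb to the saddle point starts; so the barriers here count from it. -1.0 kcal/mol: by so much this step's barrier moves from M06-2X/def2-TZVP, 11.6 kcal/mol, to ωB97M-V/def2-TZVP, 10.6 kcal/mol. Among the 667 steps of its class computed alike the median move is -0.9 kcal/mol; between -1.5 kcal/mol and -0.3 kcal/mol lie eight of ten: this step lies inside that span. Add the class's median to a barrier at M06-2X/def2-TZVP: in eight of ten or more of these steps the sum lay within 0.6 kcal/mol of the barrier at ωB97M-V/def2-TZVP; on a next step of the class allow for as much. For this step too the sum came within the allowance: 10.7 kcal/mol, 0.1 kcal/mol from its barrier at ωB97M-V/def2-TZVP; taken as it is, the barrier at M06-2X/def2-TZVP misses that at ωB97M-V/def2-TZVP by 1.0 kcal/mol; this step is itself among the 667 steps counted.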